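The groups at the reacting atoms can be read directly from the two drawings. The enamine `C/[CH:3]=[CH:7]\N` carries a methyl group on C3 and an amino group on C7, each of these carbons also bears one hydrogen, and a double bond joins them. In the guanidine `[H]/N=[C:9](\N)[N:8](C)C`, the carbon C9 carries an imino group, an amino group and the nitrogen N8, and N8 bears two methyl groups. The step as drawn is `C/[CH:3]=[CH:7]\N.[H]/N=[C:9](\N)[N:8](C)C>>[H]/N=[C:9](\N)[CH:7](N)[CH:3](C)[N:8](C)C`. The steps of one class all share one pattern of changing bonds between the same elements; in this step a carbon-carbon bond forms, a carbon-nitrogen bond forms, a carbon-nitrogen bond breaks and a carbon-carbon double bond becomes a single bond; the members are steps that start from two molecules, taken from a public data set and computed anew. In the steps of one class the same bonds change and the same ones share an atom; the members have at most 10 non-hydrogen atoms.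

The drawn change places the two alkene carbons between N8 and C9, two atoms that are directly bonded in the guanidine. The guanidine carbon C9 meets the amino-bearing carbon C7, and the bond C9-C7 forms. The dimethylamino nitrogen N8 meets the methyl-bearing carbon C3, and the bond N8-C3 forms. The bond N8-C9 breaks, and C7-C3 drops to a single bond. All four changes fall on the same four atoms, and at the saddle point the reacting atoms C3, C7, C9 and N8 form a ring of four atoms. The product `[H]/N=[C:9](\N)[CH:7](N)[CH:3](C)[N:8](C)C` is an amidine: C9 now bears C7 where N8 stood, and C3 now bears the dimethylamino group next to its methyl group. In this product, C7 and C3 each carry four different groups, and the drawing assigns neither centre a configuration.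

The geometries come from B3LYP-D3(BJ)/def2-SVP; the barriers, electronic energies in the gas phase, count from the separated molecules. The barrier of this step: 57.9 kcal/mol at B3LYP-D3(BJ)/def2-SVP; 60.6 kcal/mol at ωB97M-V/def2-TZVP; the move, +2.7 kcal/mol. The class's own record, 217 steps computed alike: a median move of +3.7 kcal/mol, eight of ten from +2.1 kcal/mol to +5.5 kcal/mol: this step lies inside that span. The barrier at ωB97M-V/def2-TZVP of a next step computed alike is estimated by its barrier at B3LYP-D3(BJ)/def2-SVP with the class's median added, give or take 1.8 kcal/mol: the sum lay that near in eight of ten or more of the steps counted. If nothing is added, this step's barrier at B3LYP-D3(BJ)/def2-SVP is 2.7 kcal/mol off the one at ωB97M-V/def2-TZVP; once the median is added the distance is 1.0 kcal/mol (the sum: 61.6 kcal/mol): within the allowance. This step is one of the 217 steps counted.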